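Study notes on one step, with the substrate and the fluorobenzyl bromide on the left: `c1nc2c(n1C(NC(C)(C)C)=O)[n:3]cnc2N.Fc1ccc([CH2:5][Br:8])cc1>>n1c[n+:3](c2n(C(=O)NC(C)(C)C)cnc2c1N)[CH2:5]c1ccc(cc1)F.[Br-:8]`.

The forecaster thought at once of neutral N3 attacking C5 from the back while bromide left. It reasoned that two neutral partners would become a cation and an anion. The forecaster argued that only the attraction within the pair would stabilise the growing charge separation. It expected C5-Br8 to have to stretch considerably to build up that charge. The benzylic centre should help, since the ring would spread the developing positive charge on C5. The para fluorine should have little net effect. The amino group was thought to make N3 reasonably nucleophilic. The forecaster reasoned that the carbamoyl group would withdraw some density and sit close to N3, which should raise the barrier and lengthen the forming N3-C5 bond somewhat. The hydrogen on the carbamoyl nitrogen might reach the departing bromide, and that contact could offset part of the penalty. It concluded with one figure for the barrier and one for each of the two changing bonds.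

Now what the drawn structures say for themselves. The substrate carries the amino group on its six-membered ring and the carbamoyl group on its five-membered ring. N3-C5 forms, C5-Br8 breaks, and the products are a ring cation and a bromide anion.

The drawing shows a displacement of halide from an alkyl halide by a pyridine-type nitrogen.

OrbMol v2 (a neural network potential) yielded geometries and energies.

The measure is gas-phase electronic energy, from the complex of the two partners, where nothing else is named.

For the height of the step, the computation yields a barrier of 41.4 kcal/mol. The blind forecast of 23.0 kcal/mol for the barrier proved 18.4 kcal/mol too low. The path was followed from a single initial conformer.

Bond orders (Wiberg) and charges come from GFN2-xTB. The two changing bonds carry N3-C5 with a bond order of 0.41 in the transition state and C5-Br8 with a bond order of 0.39. Between the partners, the substrate has given up charge at the transition state, and the fluorobenzyl bromide has taken up charge at the transition state.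

Now the lengths. The breaking bond shows a C5-Br8 distance of 1.96 Å at the reactant end and C5-Br8 at 2.67 Å in the transition structure. The forecast of 2.50 Å for C5-Br8 came out 0.17 Å too short. On the forming side, the optimised structures have N3-C5 of length 1.47 Å at the end of the path and N3-C5 at 1.91 Å in the transition state. The guess of 2.10 Å for N3-C5 proved 0.19 Å too long. The potential mimics ωB97M-V/def2-TZVPD.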